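Start with the ring of six reacting atoms at the saddle point, and read it off the reaction as drawn: `C/[CH:8]=[CH:9]/[CH:5]=[CH:7]/Cl.Fc1cc(F)cc(C[CH:3]=[O:2])c1>>C[C@H:8]1[CH:9]=[CH:5][C@@H:7](Cl)[O:2][C@@H:3]1Cc1cc(F)cc(F)c1`. Which atoms are they? You walk from C8 through C9 and C5 to C7 along `C/[CH:8]=[CH:9]/[CH:5]=[CH:7]/Cl`, then across to O2 and C3 of `[O:2]=[CH:3]Cc1cc(F)cc(F)c1`, and back to C8. C7 carries the chlorine, C8 the methyl group, and C3 the methylene group that leads to the difluorinated benzene ring.

As drawn, from left to right, this step is a hetero-Diels-Alder reaction of a diene with a heterodienophile.

Which bonds must change? Two bonds form, C8-C3 and C7-O2. C9-C5 rises to a double bond. C8-C9 drops to a single bond, C5-C7 drops to a single bond, and C3-O2 drops to a single bond.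

Where does the geometry come from? The saddle point and the minima on both sides were optimised at B3LYP-D3(BJ)/def2-SVP, and every other level here is a single point on those geometries. That leaves you with three questions. How far does the barrier shift with each change of level? How high is it at each level? And what energy lies between the two sides of the reaction?

For the numbers that come, unless something else is named, barriers are counted from the separated molecules and given in electronic energy, in the gas phase, at B3LYP-D3(BJ)/def2-SVP. The path computed for this step runs through the exo saddle point, though the endo one is lower in energy.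

Take the shifts now, and begin by keeping the functional and changing the basis set. Going from B3LYP-D3(BJ)/def2-SVP to B3LYP-D3(BJ)/6-31G(d)//B3LYP-D3(BJ)/def2-SVP, in electronic energy in the gas phase, moves the barrier, counted from the separated molecules, by 0.5 kcal/mol: the two values count as about the same. Now try a third basis set with that same functional. Going from B3LYP-D3(BJ)/def2-SVP to B3LYP-D3(BJ)/def2-TZVP//B3LYP-D3(BJ)/def2-SVP, in electronic energy in the gas phase, raises the barrier, counted from the separated molecules, by 4.2 kcal/mol. What happens if you change the functional and keep the basis set? Going from B3LYP-D3(BJ)/def2-SVP to PBE0-D3(BJ)/def2-SVP//B3LYP-D3(BJ)/def2-SVP, in electronic energy in the gas phase, lowers the barrier, counted from the separated molecules, by 1.8 kcal/mol. Two levels remain, each with a new functional and a new basis set in one move. Going from B3LYP-D3(BJ)/def2-SVP to ωB97X-D/6-311+G(d,p)//B3LYP-D3(BJ)/def2-SVP, in electronic energy in the gas phase, raises the barrier, counted from the separated molecules, by 5.0 kcal/mol. The same functional with one more basis set is the final case. Going from B3LYP-D3(BJ)/def2-SVP to ωB97X-D/def2-TZVP//B3LYP-D3(BJ)/def2-SVP, in electronic energy in the gas phase, raises the barrier, counted from the separated molecules, by 7.3 kcal/mol.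

So what are the barriers themselves, level by level? With the saddle point and the minima on both sides kept as optimised at B3LYP-D3(BJ)/def2-SVP, the barrier in electronic energy above the separated molecules in the gas phase comes to 18.1 kcal/mol at B3LYP-D3(BJ)/def2-SVP, 17.6 kcal/mol at B3LYP-D3(BJ)/6-31G(d), 22.3 kcal/mol at B3LYP-D3(BJ)/def2-TZVP, 16.3 kcal/mol at PBE0-D3(BJ)/def2-SVP, 23.1 kcal/mol at ωB97X-D/6-311+G(d,p) and 25.4 kcal/mol at ωB97X-D/def2-TZVP.

Now turn to the two ends of the path, and go through the levels in the same order. The calculation has a reaction energy that comes to -32.2 kcal/mol between the separate, relaxed molecules of the two sides, in electronic energy at B3LYP-D3(BJ)/def2-SVP in the gas phase. Beside it stands a reaction energy that comes to -32.6 kcal/mol between the separate, relaxed molecules of the two sides, in electronic energy at B3LYP-D3(BJ)/6-31G(d)//B3LYP-D3(BJ)/def2-SVP in the gas phase. Change the basis set again and you get a reaction energy that comes to -25.1 kcal/mol between the separate, relaxed molecules of the two sides, in electronic energy at B3LYP-D3(BJ)/def2-TZVP//B3LYP-D3(BJ)/def2-SVP in the gas phase. Next comes a reaction energy that comes to -39.6 kcal/mol between the separate, relaxed molecules of the two sides, in electronic energy at PBE0-D3(BJ)/def2-SVP//B3LYP-D3(BJ)/def2-SVP in the gas phase. Then there is a reaction energy that comes to -33.6 kcal/mol between the separate, relaxed molecules of the two sides, in electronic energy at ωB97X-D/6-311+G(d,p)//B3LYP-D3(BJ)/def2-SVP in the gas phase. The final value is a reaction energy that comes to -30.8 kcal/mol between the separate, relaxed molecules of the two sides, in electronic energy at ωB97X-D/def2-TZVP//B3LYP-D3(BJ)/def2-SVP in the gas phase.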